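Question: for the step `[H]/N=[C:5]1\[N:7]([C:4]#N)[N:1]1C>>[H]/N=[C:5]([C:4]#N)/[N:7]=[N:1]/C`, how high is the barrier, how long are the breaking bonds at the saddle point, and where does the transition state lie?

The forecaster thought at once of a ring opening joined to a shift of the cyano group. It reasoned that several bonds would change in one act, helped by the opening of the small ring. The forecaster argued that the exocyclic imine should make C5 ready to accept the migrating carbon C4. It reasoned that the lone pair on N7 would feed into the growing nitrogen-nitrogen double bond as the cyano group departs. The methyl group on N1 was thought to ease the loss of the ring bond to C5. The forecaster pictured C4 bridging N7 and C5 in a three-centre arrangement. It reasoned that such a bridge over an opening ring should cost energy, and it expected a barrier that would stop short of the extreme. The forecaster judged that the product should be much the more stable side, so it concluded that the transition state would not be late and guessed it to be central. The forecaster expected both breaking bonds to be stretched there, and it expected the ring bond to be the more stretched of the two.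

Now the structures themselves. The reactant `[H]/N=[C:5]1\[N:7]([C:4]#N)[N:1]1C` holds a ring of three atoms, C5, N7 and N1. C5 carries the exocyclic imine, N7 carries the cyano carbon C4, and N1 carries the methyl group. In the product `[H]/N=[C:5]([C:4]#N)/[N:7]=[N:1]/C` the ring is gone. C5-N1 breaks, N7-C4 breaks, and C5-C4 forms. N7-N1 rises to a double bond. The reacting atoms C5, C4, N7 and N1 make a ring of four atoms at the transition state.

The geometry comes next. The calculation gives lengths of 1.41 Å for C5-N1 and 2.11 Å for N7-C4 and 1.89 Å for C5-C4 at the transition state. On the two breaking bonds: N7-C4 at the transition state, 2.11 Å, is longer than C5-N1, 1.41 Å.

For the electronic picture, charges are IAO charges and bond orders are Wiberg bond orders in the IAO basis, at B3LYP-D3(BJ)/def2-SVP on the data set's geometries. The calculation gives C5-N1 with a bond order of 0.89 at the transition state and N7-C4 with a bond order of 0.26. The new bond appears as C5-C4 with a bond order of 0.43, and the nitrogen-nitrogen bond as N7-N1 with a bond order of 1.39. On how far each has come: C5-N1 has made 14% of its change in bond order, N7-C4 has made 79% of its change in bond order, and C5-C4 has made 41% of its change in bond order. Over all three, the three forming and breaking bonds have made 45% of their change in bond order on average. The calculation also finds a charge of 0.35 e on C5 and a charge of -0.09 e on C4.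

The question of height remains. On the convention: what follows is electronic energy at B3LYP-D3/TZVP in the gas phase wherever nothing else is named, with each barrier counted from the reactant as the data set optimised it on its own. The energies are the RGD1 data set's own, at B3LYP-D3/TZVP; the set assigned the saddle point to this reaction with a trained classifier and reports no path followed from it at a DFT level; bond orders and charges are ours, at B3LYP-D3(BJ)/def2-SVP on the data set's geometries. The data set lists this step in the opposite direction: the side told here as the reactant is the one that it lists as the product, and the barrier told here is counted from the data set's own energies of the saddle point and of that side. The calculation gives a 71.9 kcal/mol barrier in electronic energy at B3LYP-D3/TZVP in the gas phase (above the reactant as the data set optimised it on its own). Between the two sides it gives a reaction energy in electronic energy at B3LYP-D3/TZVP in the gas phase (between the molecules of the two sides, each as the data set optimised it on its own) that comes to -25.6 kcal/mol. For the way back it gives a 97.5 kcal/mol reverse barrier in electronic energy at B3LYP-D3/TZVP in the gas phase (above the product as the data set optimised it on its own).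

The verdicts come item by item. On the barrier: the blind forecast of 33.0 kcal/mol for the barrier in electronic energy at B3LYP-D3/TZVP in the gas phase (above the reactant as the data set optimised it on its own) came out 38.9 kcal/mol too low. On the ring bond: the blind forecast of 2.05 Å for C5-N1 at the transition state came out 0.64 Å too long. On the bond to the cyano carbon: the forecast of 1.75 Å for N7-C4 came out 0.36 Å too short. On the position of the saddle point: the blind forecast that the transition state would be central holds: the saddle point is central.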